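What does exchanging the cyanomethyl group for a 3-chlorophenyl group do to the loss of carbon dioxide from an unsaturated six-membered ring ester? The two reactants are `N#CC[C:9]1=[C:1](C(F)(F)F)[CH2:3][O:7][C:5](=O)[CH2:6]1` and `O=[C:5]1[CH2:6][C:9](c2cccc(Cl)c2)=[C:1](C(F)(F)F)[CH2:3][O:7]1`. As drawn, both carry a trifluoromethyl group on C1 and the varied group on C9, and C9 and C1 are the two ends of the ring double bond. C3 is the methylene carbon joined to the ring oxygen O7, C5 is the carbonyl carbon, and C6 is the methylene carbon between C5 and C9. C3-O7 and C6-C5 break. C6-C9 and C1-C3 rise to double bonds, O7-C5 gains double-bond character, and C9-C1 drops to a single bond, leaving carbon dioxide and a diene. C9 stands in neither breaking bond, but it stands in two bonds that change order and is joined to C6, one end of C6-C5.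

The forecaster reasoned that electron density flows through C9 as the double bond shifts. It expected a group on C9 that can delocalize charge or radical character into the forming diene to stabilize the transition state. The forecaster reasoned that the aryl ring attached directly to C9 would take a fuller part in the extended system of the transition state. It thought the saturated carbon of the cyanomethyl group would keep the cyano group out of conjugation with the shifting double bond. The forecaster expected the 3-chlorophenyl member to have the lower barrier, and it guessed the size of the gap.

Unless something else is named, an energy here is an electronic energy at ωB97M-V/def2-TZVP on geometries from B3LYP-D3(BJ)/def2-SVP in the gas phase, and a barrier is counted from the reactant at its lowest located minimum. On the order of the two barriers: the blind forecast that the 3-chlorophenyl member would have the lower barrier holds: the barrier in electronic energy above the reactant at its lowest located minimum at ωB97M-V/def2-TZVP//B3LYP-D3(BJ)/def2-SVP in the gas phase for the cyanomethyl member, 45.6 kcal/mol, is higher than that for the 3-chlorophenyl member, 44.3 kcal/mol. The blind forecast of 1.5 kcal/mol for the gap by which the 3-chlorophenyl member would lie below the other, both barriers taken in electronic energy above the reactant at its lowest located minimum at ωB97M-V/def2-TZVP//B3LYP-D3(BJ)/def2-SVP in the gas phase, came out 0.2 kcal/mol too large, which counts as a hit. In the calculation, the barrier in electronic energy above the reactant at its lowest located minimum at ωB97M-V/def2-TZVP//B3LYP-D3(BJ)/def2-SVP in the gas phase of the 3-chlorophenyl member lies 1.3 kcal/mol below that of the cyanomethyl member.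

What do the two transition states look like? By bond order is meant the Wiberg bond order in the IAO basis, by charge the IAO charge, at B3LYP-D3(BJ)/def2-SVP. The group on C9 stands next to C6. The bond to ask about is C6-C5, and beside it C3-O7. C3-O7 is further along than C6-C5 at the transition state of the cyanomethyl member, and C3-O7 is further along than C6-C5 at the transition state of the 3-chlorophenyl member. How evenly do the two breaking bonds change? The synchronicity at the transition state of the 3-chlorophenyl member, 0.67, is smaller than that at the transition state of the cyanomethyl member, 0.78. Elsewhere among the reacting atoms, the two members are about the same in the mean share of their change in bond order that the two breaking bonds have made, the charge on C6, the charge on C3 and the charge on C5, all at the transition state. The oxygen O7 carries a charge of -0.41 e on O7 at the transition state of the cyanomethyl member, beside a charge of -0.43 e on O7 at the transition state of the 3-chlorophenyl member. On the position along the path, the transition state is central in both members.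

As for where the step ends, the reaction energy in electronic energy between the separate, relaxed molecules of the two sides at ωB97M-V/def2-TZVP//B3LYP-D3(BJ)/def2-SVP in the gas phase for the cyanomethyl member, 0.3 kcal/mol, and that for the 3-chlorophenyl member, 1.0 kcal/mol, are about the same. Finally, the calculation has a second pair of barriers: the barrier in electronic energy above the reactant at its lowest located minimum at B3LYP-D3(BJ)/def2-SVP in the gas phase for the cyanomethyl member, 40.3 kcal/mol, is higher than that for the 3-chlorophenyl member, 38.4 kcal/mol.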